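`COc1cccc([C:8]2=[C:9](C)[CH2:1]C[CH2:7]2)c1`

Let us start with what hangs on this five-membered ring. A methoxyphenyl group sits on C8 and a methyl group sits on C9, and these two carbons share the ring double bond. C1 stands next to C9, C7 stands next to C8, and each of them carries a hydrogen that we will name after its carbon, H1 on C1 and H7 on C7. We write the step out as `COc1cccc([C:8]2=[C:9](C)[CH2:1]C[CH2:7]2)c1>>COc1cccc([C:8]2=[CH:7]C[CH:1]=[C:9]2C)c1.[H][H]`.

As drawn, from left to right, this step is a loss of dihydrogen from a five-membered ring (a 1,4-elimination across the ring).

Reading across the arrow, H1-C1 and C7-H7 break and H1-H7 forms. C1-C9 rises to a double bond, C8-C7 rises to a double bond, and C9-C8 drops to a single bond.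

What would one expect from the structures alone? The forecaster reasoned that H1-C1 and C7-H7 would be substantially broken at the saddle point while H1-H7 would be only partly formed. It reasoned that the small ring would force both leaving hydrogens toward the same face. The forecaster judged that the aryl group and the methyl group would do little to help, since no charge or radical should build on the carbons bearing them. The forecaster argued that H1-C1 and C7-H7 would be traded for H1-H7 plus one additional carbon-carbon pi bond, and that this trade would be uphill. It expected the conjugation of the product diene with the methoxyphenyl group to trim that cost, and the methyl group should trim it a little too.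

So how high is the saddle point? The level is ωB97M-V/def2-TZVP//B3LYP-D3(BJ)/def2-SVP in the gas phase, the energies are given in electronic energy and a barrier is counted from the reactant at its lowest located minimum, unless something else is named. The calculation gives a barrier of 64.7 kcal/mol in electronic energy above the reactant at its lowest located minimum at ωB97M-V/def2-TZVP//B3LYP-D3(BJ)/def2-SVP in the gas phase. The blind forecast of 63.0 kcal/mol for the barrier in electronic energy above the reactant at its lowest located minimum at ωB97M-V/def2-TZVP//B3LYP-D3(BJ)/def2-SVP in the gas phase turned out 1.7 kcal/mol too low, which counts as a hit.

Now we ask where the count begins. We move the zero, and that gives a barrier of 64.5 kcal/mol in electronic energy above the minimum at the reactant end of the path at ωB97M-V/def2-TZVP//B3LYP-D3(BJ)/def2-SVP in the gas phase.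

Next we keep the structures and change only the method applied to them. One set of structures, the saddle point and the minima on both sides as optimised at B3LYP-D3(BJ)/def2-SVP, gives a barrier in electronic energy above the reactant at its lowest located minimum in the gas phase of 60.9 kcal/mol at B3LYP-D3(BJ)/def2-SVP, 66.0 kcal/mol at M06-2X/6-311+G(d,p), 61.5 kcal/mol at PBE0-D3(BJ)/def2-SVP, 66.6 kcal/mol at ωB97X-D/6-311+G(d,p) and 64.7 kcal/mol at ωB97M-V/def2-TZVP. We now take the geometry's own level as the reference for the other three. The first comparison is this: set against B3LYP-D3(BJ)/def2-SVP, M06-2X/6-311+G(d,p)//B3LYP-D3(BJ)/def2-SVP raises the barrier, counted from the reactant at its lowest located minimum, by 5.1 kcal/mol; both barriers are in electronic energy in the gas phase. Next on the board, set against B3LYP-D3(BJ)/def2-SVP, ωB97X-D/6-311+G(d,p)//B3LYP-D3(BJ)/def2-SVP raises the barrier, counted from the reactant at its lowest located minimum, by 5.7 kcal/mol; both barriers are in electronic energy in the gas phase. And for the third, set against B3LYP-D3(BJ)/def2-SVP, PBE0-D3(BJ)/def2-SVP//B3LYP-D3(BJ)/def2-SVP moves the barrier, counted from the reactant at its lowest located minimum, by 0.6 kcal/mol: the two values count as about the same; both barriers are in electronic energy in the gas phase.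

That leaves the far side of the saddle point, where the diene and dihydrogen stand. The path shows a 32.0 kcal/mol reaction energy in electronic energy between the minima at the two ends of the path at B3LYP-D3(BJ)/def2-SVP in the gas phase. We then have a 31.9 kcal/mol reaction energy in electronic energy between the minima at the two ends of the path at ωB97M-V/def2-TZVP//B3LYP-D3(BJ)/def2-SVP in the gas phase. The calculation also reports a 33.2 kcal/mol reaction energy in electronic energy between the separate, relaxed molecules of the two sides at ωB97M-V/def2-TZVP//B3LYP-D3(BJ)/def2-SVP in the gas phase. The blind forecast of 28.0 kcal/mol for the reaction energy in electronic energy between the separate, relaxed molecules of the two sides at ωB97M-V/def2-TZVP//B3LYP-D3(BJ)/def2-SVP in the gas phase turned out 5.2 kcal/mol too low.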